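`Cl/[CH:6]=[CH:8]/[CH:2]=[CH2:7].N#C/[CH:5]=[CH:9]/C#N`

I start with the ring. Six atoms carry every change: C7, C2, C8 and C6 of the diene `[CH2:7]=[CH:2]/[CH:8]=[CH:6]/Cl`, C5 and C9 of the alkene `N#C/[CH:5]=[CH:9]/C#N`. At the transition state these reacting atoms close into a ring of six atoms.

I read the bonds off the drawing. C7-C5 forms. C6-C9 forms. C7-C2 drops to a single bond. C8-C6 drops to a single bond. C5-C9 drops to a single bond. C2-C8 rises to a double bond. The chlorine stays on C6. One cyano group stays on C5, the other on C9. The product is `N#C[C@H]1[C@@H](Cl)C=CC[C@@H]1C#N`, a cyclohexene.

Now the question. How high is the saddle point above the two free molecules? And which number do I mean when I say "the barrier"? One saddle point, several correct answers. I need a convention before any number: energies are given in electronic energy at ωB97M-V/def2-TZVP//B3LYP-D3(BJ)/def2-SVP in the gas phase, unless something else is named, and a barrier is counted from the separated molecules.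

I begin with the bare value. The calculation finds a barrier of 16.9 kcal/mol in electronic energy above the separated molecules at ωB97M-V/def2-TZVP//B3LYP-D3(BJ)/def2-SVP in the gas phase.

Next rung, the zero-point energy. What does it do to the climb? Here going from electronic energy to electronic energy with zero-point energy at B3LYP-D3(BJ)/def2-SVP in the gas phase raises the barrier, counted from the separated molecules, by 1.9 kcal/mol.

Next, the enthalpy. The computed result is a barrier of 17.9 kcal/mol in enthalpy above the separated molecules at ωB97M-V/def2-TZVP//B3LYP-D3(BJ)/def2-SVP in the gas phase. I note that going from electronic energy to enthalpy at B3LYP-D3(BJ)/def2-SVP in the gas phase moves the barrier, counted from the separated molecules, by 0.9 kcal/mol, which counts as about the same.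

Then the free energy. Which way does this step go, and by how much? For this pair of molecules going from electronic energy to free energy (harmonic, 1 atm) at B3LYP-D3(BJ)/def2-SVP in the gas phase raises the barrier, counted from the separated molecules, by 14.6 kcal/mol. I hold on to that and move on.

The low modes are the next choice. Treated the other way, the saddle point has a barrier of 32.1 kcal/mol in free energy (low modes after Grimme, 1 atm) above the separated molecules at ωB97M-V/def2-TZVP//B3LYP-D3(BJ)/def2-SVP in the gas phase.

Then the standard state. For a free energy of dissolved species the standard state is a fixed concentration of one mole per litre for every species, in place of a fixed pressure of gas. With that choice I get a barrier of 29.7 kcal/mol in free energy (harmonic, 1 M) above the separated molecules at ωB97M-V/def2-TZVP//B3LYP-D3(BJ)/def2-SVP in the gas phase. With both choices changed, the same saddle point has a barrier of 30.2 kcal/mol in free energy (low modes after Grimme, 1 M) above the separated molecules at ωB97M-V/def2-TZVP//B3LYP-D3(BJ)/def2-SVP in the gas phase.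

One value is still open, and I close with it. The saddle point has a barrier of 31.5 kcal/mol in free energy (harmonic, 1 atm) above the separated molecules at ωB97M-V/def2-TZVP//B3LYP-D3(BJ)/def2-SVP in the gas phase.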